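At the transition state of the step discussed here, how far do the attacking oxygen and the departing chlorine each stand from the carbon they share, and how high is the barrier to reaching that structure?

The step is drawn as `c1ccc([c:2](c1O[C@H](c1ccccc1)C1CCNCC1)[O-:1])F.CNC([CH2:3][Cl:7])=O>>O(c1cccc(F)[c:2]1[O:1][CH2:3]C(=O)NC)[C@H](c1ccccc1)C1CCNCC1.[Cl-:7]`.

In kind, the step is a halide displacement at carbon by an aryloxide.

The structures fix the bond changes: O1-C3 forms and C3-Cl7 breaks. In the substrate, O1 bears the formal negative charge and sits on the aromatic carbon C2. One ring neighbour of C2 carries fluorine; the other carries an ether oxygen, which joins the ring to a stereocentre bearing a phenyl group and a piperidine ring. In the chloroacetamide, C3 is a methylene carbon that lies between Cl7 and the amide carbonyl carbon, and the amide nitrogen carries a methyl group. This discussion concerns a single case, and it compares the step with no other.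

What are the reference lengths for the two reacting bonds? The chloroacetamide has C3-Cl7 measuring 1.79 Å at the path's start, and the new ether link in the product has O1-C3 of length 1.43 Å at the product end. Between these two pictures lies the saddle point, where the optimised structure has 1.97 Å for O1-C3 and 2.27 Å for C3-Cl7 in the transition state.

Lengths of two different bonds are a poor basis for judging how far each has changed, so bond orders are the next thing to ask for. For what follows, charges and Wiberg bond orders are from GFN2-xTB. The saddle point shows a bond order of 0.37 for O1-C3 at the saddle point and a bond order of 0.45 for C3-Cl7. What of O1-C2, which is drawn as a single bond on both sides? The same structure gives a bond order of 1.25 for O1-C2.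

Which partner supplies electrons to the reacting centre? In the calculation, the substrate has given up charge at the saddle point, and the chloroacetamide has taken up charge at the transition state.

How high, then, is the barrier? Throughout, gas-phase free energy (298 K and 1 atm, Grimme's treatment of low modes) is meant, counted from the isolated molecules, unless noted. Behind the structures and energies stands the neural network potential OrbMol v2. This step has a barrier that comes to 17.2 kcal/mol. One starting conformer stands behind the barrier.

How do the two sides of the step compare? The calculation returns a reaction energy that comes to 5.1 kcal/mol between the isolated, relaxed molecules of both sides. The potential was trained to match ωB97M-V with def2-TZVPD. The uphill reaction energy belongs to the gas phase, where nothing solvates the small halide ion; in a polar solvent such an alkylation as a rule runs downhill.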